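Put yourself in the seat of somebody who sees only the two drawn molecules. The forecaster thought at once of a cycloaddition in which two new bonds close a ring. Here is the whole change as drawn: `C[N:1]=[N+:7]=[N-:3].C/[CH:4]=[CH:9]/C=O>>C[N:1]1[N:7]=[N:3][C@H:4](C)[C@H:9]1C=O`. To fix the names, partner A is `C[N:1]=[N+:7]=[N-:3]`, which bears N1, N3 and N7, and partner B is `C/[CH:4]=[CH:9]/C=O`, which bears C4 and C9. Read the labels with me. N1 is the nitrogen that carries the methyl group, N7 is the middle nitrogen, and N3 is the free end of the chain. C9 is the carbon next to the aldehyde group, and C4 is the carbon that carries the methyl group. N1-C9 forms and N3-C4 forms, so the product holds a ring of five atoms.

What did the forecaster make of this pairing? The forecaster reasoned that the azide would interact best through N1 with the carbon away from the aldehyde group. The pairing asked about puts N1 on C9, and to the forecaster this was the poorer electronic pairing. It reasoned that cycloadditions of this kind are slow, and it expected the poorer pairing to push the barrier toward the upper end of its range. On the geometry, the forecaster expected the closure at C4 to be delayed, since it thought the methyl group there and a weaker interaction would keep N3 away. The forecaster therefore expected N1-C9 to be the shorter of the two contacts at the saddle point, and it expected N3-C4 to be the longer one. It also reasoned that both contacts would still be long against a finished single bond, and that the alkene would have changed little, so it expected an early transition state.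

Now to what the calculation gives, and geometry comes first. The reacting atoms form a ring of five atoms at the saddle point, with partner B in its s-trans shape, and the path runs in one stage. How long is the contact at the aldehyde side? The optimised saddle point has an N1-C9 distance of 2.13 Å at the transition state, against an N1-C9 distance of 1.46 Å at the product end of the path. On this contact, the blind forecast of 2.10 Å for N1-C9 at the transition state came out 0.03 Å too short, which counts as a hit. And the contact at the methyl-bearing carbon? There the structure shows an N3-C4 distance of 2.05 Å, and the finished ring has an N3-C4 distance of 1.49 Å at the product end of the path. The blind forecast of 2.30 Å for N3-C4 at the transition state came out 0.25 Å too long. So the guess that the closure at C4 would be delayed, leaving N1-C9 the shorter contact, does not hold: N3-C4 is the shorter.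

How high is the climb? A word on conventions before any energy: energies are given in electronic energy at ωB97M-V/def2-TZVP//B3LYP-D3(BJ)/def2-SVP in the gas phase, unless something else is named, and a barrier is counted from the separated molecules. You can split the climb between the two molecules, and in that split the 24.0 kcal/mol of electronic energy to distort partner A, the 8.7 kcal/mol of electronic energy to distort partner B and the electronic interaction energy of -19.4 kcal/mol between them add up to the barrier of 13.3 kcal/mol in electronic energy above the separated molecules at B3LYP-D3(BJ)/def2-SVP in the gas phase. The medium has its say as well: going from the gas phase to a conductor-like polarizable continuum model of toluene at B3LYP-D3(BJ)/def2-SVP, in electronic energy, raises the barrier, counted from the separated molecules, by 1.4 kcal/mol. Likewise, going from the gas phase to a conductor-like polarizable continuum model of acetonitrile at B3LYP-D3(BJ)/def2-SVP, in electronic energy, raises the barrier, counted from the separated molecules, by 2.7 kcal/mol. On the far side of the saddle point the ring comes with a -28.2 kcal/mol reaction energy in electronic energy between the separate, relaxed molecules of the two sides at ωB97M-V/def2-TZVP//B3LYP-D3(BJ)/def2-SVP in the gas phase. Then the figure you have been waiting for: the calculation finds a 19.4 kcal/mol barrier in electronic energy above the separated molecules at ωB97M-V/def2-TZVP//B3LYP-D3(BJ)/def2-SVP in the gas phase. As for the height, the blind forecast of 23.0 kcal/mol for the barrier in electronic energy above the separated molecules at ωB97M-V/def2-TZVP//B3LYP-D3(BJ)/def2-SVP in the gas phase came out 3.6 kcal/mol too high.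

One question is left: how far has the bonding come at the top? You need one convention here too: bond orders are Wiberg bond orders in the IAO basis and charges are IAO charges, at B3LYP-D3(BJ)/def2-SVP. For the two new bonds, N1-C9 has covered 33% of the way to its product bond order at the transition state, and N3-C4 has covered 43% of the way to its product bond order. Over both of them, on average the two forming bonds stand at 38% of their change in bond order. Regarding the place of the saddle point along the way, the blind forecast that the transition state would be early holds: this is an early transition state.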